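`CCOC(=O)/[C:1]([CH:2]=[CH2:3])=[CH:5]/[CH:7]=[CH:11]\[CH3:10]>>CCOC(=O)[C:1](=[CH:2]/[CH3:3])/[CH:5]=[CH:7]\[CH:11]=[CH2:10]`

`O=[N+]([O-])c1ccc(/[C:1]([CH:2]=[CH2:3])=[CH:5]/[CH:7]=[CH:11]\[CH3:10])cc1>>O=[N+]([O-])c1ccc([C:1](=[CH:2]/[CH3:3])/[CH:5]=[CH:7]\[CH:11]=[CH2:10])cc1`

The two reactions drawn here belong to one class: read from left to right, each is a [1,7]-sigmatropic hydrogen shift.

The ethoxycarbonyl member and the 4-nitrophenyl member share one carbon chain, running C3, C2, C1, C5, C7, C11, C10, and each reactant is a conjugated triene on these seven carbons. Its double bonds are C2-C3, C5-C1 and C11-C7; C3 is a methylene end and C10 a methyl end. In both reactions the H10-C10 bond breaks and the H10-C3 bond forms, carrying H10 from one end of the chain to the other. Along the chain, C10-C11 rises to a double bond, C7-C5 rises to a double bond and C1-C2 rises to a double bond, whereas C11-C7 drops to a single bond, C5-C1 drops to a single bond and C2-C3 drops to a single bond. The one group that differs stands on C1. In the ethoxycarbonyl member it is an ester joined to C1 through its carbonyl carbon; in the 4-nitrophenyl member it is a benzene ring joined to C1, with a nitro group at the ring position opposite that link. C1 belongs to neither the bond that forms nor the bond that breaks: it lies two bonds from C3 and four bonds from C10. Each product is a conjugated triene on the same seven carbons, with a methyl end at C3, a methylene end at C10 and the varied group on C1.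

No lower barrier is named where the two lie within 1.0 kcal/mol; the geometries come from B3LYP-D3(BJ)/def2-SVP for both levels; every barrier below is an electronic energy in the gas phase; for either member a barrier is the height above the reactant at its lowest located minimum. The ethoxycarbonyl member's barrier stands at 20.7 kcal/mol and the 4-nitrophenyl member's at 21.7 kcal/mol at B3LYP-D3(BJ)/def2-SVP; the gap, 1.0 kcal/mol, is too close to call. At B3LYP-D3(BJ)/def2-TZVP the barrier is 22.3 kcal/mol for the ethoxycarbonyl member and 23.8 kcal/mol for the 4-nitrophenyl member; between the two lies a gap of 1.5 kcal/mol, the ethoxycarbonyl member being the lower. The barriers move by +1.6 kcal/mol for the ethoxycarbonyl member and by +2.1 kcal/mol for the 4-nitrophenyl member between B3LYP-D3(BJ)/def2-SVP and B3LYP-D3(BJ)/def2-TZVP; with its sign, as the 4-nitrophenyl member's barrier less the ethoxycarbonyl member's, the gap reads +1.0 kcal/mol and then +1.5 kcal/mol: a move of 0.5 kcal/mol. Among 164 counted pairs that 66 reactions of the class form, a gap moves by 0.2 kcal/mol in the median where a barrier moves by 2.1 kcal/mol (sizes alone), and by 0.4 kcal/mol or less in eight pairs of ten; of the 102 pairs whose gap is called at B3LYP-D3(BJ)/def2-SVP, the order is kept at B3LYP-D3(BJ)/def2-TZVP by 89, turned round by none and too close to call for 13; the count holds this pair too. As for a further pair of this class, the gap at B3LYP-D3(BJ)/def2-TZVP is estimated as the gap at B3LYP-D3(BJ)/def2-SVP, plus or minus 0.4 kcal/mol in eight cases of ten; a barrier by itself moves by 2.1 kcal/mol in the median, at least twice as far as a gap (0.2 kcal/mol); these numbers are on the change of level alone, not on how true either level is. For this pair the gap's move is 0.5 kcal/mol: beyond the 0.4 kcal/mol of eight in ten; and an order that cannot be called at B3LYP-D3(BJ)/def2-SVP is called at B3LYP-D3(BJ)/def2-TZVP: the lower barrier is the ethoxycarbonyl member's.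

How often such an estimate holds was counted on some computed cases of the class; for further cases it may hold less often.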